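The bonds to be made in `[N-:7]=[N+:2]=[O:4].COC(=O)C[C:1]#[C:5]C>>COC(=O)C[c:1]1[n:7][n:2][o:4][c:5]1C` are O4-C5 and N7-C1.

The step drawn here, read from left to right, is a 1,3-dipolar cycloaddition of nitrous oxide to an alkyne.

What are the two molecules? In `[N-:7]=[N+:2]=[O:4]`, nitrous oxide, the three atoms form the chain N7, N2, O4, with a formal negative charge on the terminal N7 and a formal positive charge on the central N2. In `C[C:5]#[C:1]CC(=O)OC`, the alkyne, C5 carries a methyl group, and C1 carries a methylene group that links it to the methyl ester group.

Which atom meets which? The two ends of the chain are the reacting atoms: O4 meets C5, and N7 meets C1.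

Is any bond broken? None is drawn as broken. O4-N2 and N2-N7, drawn double in nitrous oxide, and C5-C1, drawn triple in the alkyne, each stand as a ring bond in the product.

What is new in `COC(=O)C[c:1]1[n:7][n:2][o:4][c:5]1C`? A five-membered ring, closed by the two new bonds. C5 now bears O4 beside its methyl group, C1 bears N7 beside its methylene group, and the formal charges are gone.

On geometries from B3LYP-D3(BJ)/def2-SVP throughout: electronic energies in the gas phase, with barriers from the separated molecules. From B3LYP-D3(BJ)/def2-SVP to B3LYP-D3(BJ)/def2-TZVP this step's barrier goes from 22.7 kcal/mol to 25.9 kcal/mol: by +3.2 kcal/mol. Computed alike, 119 steps of its class show a median move of +3.2 kcal/mol; eight of ten moves range from +2.9 kcal/mol to +3.5 kcal/mol: this step lies inside that span. Add the class's median to a barrier at B3LYP-D3(BJ)/def2-SVP: in eight of ten or more of these steps the sum lay within 0.3 kcal/mol of the barrier at B3LYP-D3(BJ)/def2-TZVP; on a next step of the class allow for as much. Taken as it is, this step's barrier at B3LYP-D3(BJ)/def2-SVP misses the one at B3LYP-D3(BJ)/def2-TZVP by 3.2 kcal/mol; adding the median gives 25.9 kcal/mol and leaves 0.0 kcal/mol: within the allowance. This step belongs to the 119 steps counted.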